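We put the step on the board: `c1c[c:2]([N:3]=[N+:9]=[N-:1])[n:7]cc1C1OCCO1>>c1c[c:2]2[n:3][n:9][n:1][n:7]2cc1C1OCCO1`. The forecaster thought of the end nitrogen N1 reaching across to the ring nitrogen N7. Let us read the drawing with that in mind. The chain of N3, N9 and N1 hangs on C2, and C2 sits next to N7 in the six-membered ring. When N7-N1 forms, a new five-membered ring closes through C2, N3, N9, N1 and N7. One bond forms and none breaks.

The step drawn here, read from left to right, is an azide-tetrazole ring closure.

We go through the forecaster's reasoning before we look at any result. The forecaster reasoned that the cost would come from three sources. It thought the azide would have to turn until N1 faces N7. The chain should also bend away from a straight line, and the pi system of the six-membered ring should be partly disrupted on the way up. The forecaster judged the acetal group on the ring carbon para to C2 a weak acceptor that should draw a little density from N7. It expected this to raise the barrier a little, and it expected the effect to be small because the acetal carbon is saturated. From these costs the forecaster inferred one figure for the barrier. The forecaster pictured a saddle point with the azide strongly bent and the new sigma bond only part made. It concluded that N7-N1 would then stand about midway between the open form and the ring, and it judged the transition state central.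

Now we turn to the calculation. What follows is electronic energy at ωB97M-V/def2-TZVP on geometries from B3LYP-D3(BJ)/def2-SVP in the gas phase wherever nothing else is named, with each barrier counted from the reactant at its lowest located minimum. The optimised saddle point has a single imaginary frequency of 260i cm-1, and along the path the bonds change in one stage. How high is the pass? The climb comes out as a 19.7 kcal/mol barrier in electronic energy above the reactant at its lowest located minimum at ωB97M-V/def2-TZVP//B3LYP-D3(BJ)/def2-SVP in the gas phase. The blind forecast of 22.0 kcal/mol for the barrier in electronic energy above the reactant at its lowest located minimum at ωB97M-V/def2-TZVP//B3LYP-D3(BJ)/def2-SVP in the gas phase came out 2.3 kcal/mol too high.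

Where does the step end up? For the overall change we write a reaction energy in electronic energy between the separate, relaxed molecules of the two sides at ωB97M-V/def2-TZVP//B3LYP-D3(BJ)/def2-SVP in the gas phase that comes to -5.4 kcal/mol.

Back at the saddle point, we ask about the new bond. We mark on the board an N7-N1 distance of 1.35 Å at the product end of the path, and beside it an N7-N1 distance of 1.99 Å at the transition state. For the saddle-point distance, the forecast of 1.95 Å for N7-N1 came out 0.04 Å too short, which counts as a hit.

Next we look at how the electrons are shared out. The bond orders are of Wiberg's kind, in the IAO basis and the charges are IAO charges, at B3LYP-D3(BJ)/def2-SVP. For the ring nitrogen we have N7 with a charge of -0.31 e at the reactant end of the path beside N7 with a charge of -0.18 e at the transition state. The end nitrogen shows N1 with a charge of -0.13 e at the reactant end of the path beside N1 with a charge of -0.07 e at the transition state. Three bonds stand at a bond order of 0.44 for N7-N1, a bond order of 1.18 for C2-N3 and a bond order of 2.10 for N9-N1. N7-N1 has made 36% of its change in bond order. The blind forecast that the transition state would be central does not hold: the saddle point is early.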